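`C[C:8]#[N+:7][C-:1](c1ccc(C#N)cc1)[CH:3]=[CH2:4]`

A para-cyanophenyl ring and a vinyl group sit on C1, a methyl group sits on C8, and the step is drawn as `C[C:8]#[N+:7][C-:1](c1ccc(C#N)cc1)[CH:3]=[CH2:4]>>C[C:8]1=[N:7][C:1](c2ccc(C#N)cc2)=[CH:3][CH2:4]1`. As drawn, from left to right, this step is a 1,5-electrocyclisation of a C-vinyl nitrile ylide. The reactant `[CH2:4]=[CH:3][C-:1]([N+:7]#[C:8]C)c1ccc(C#N)cc1` is an open chain in which C8 is triple-bonded to N7, which carries a formal positive charge, and N7 is bonded to C1, which carries a formal negative charge. C1 is joined to C3 by a single bond, and C3 is double-bonded to C4, the methylene end of the vinyl group. The product `C[C:8]1=[N:7][C:1](c2ccc(C#N)cc2)=[CH:3][CH2:4]1` is a five-membered ring with one nitrogen among its ring atoms. N7 and C1 carry no formal charge on this side. The new bond is C8-C4, which links the methyl-bearing carbon to the methylene end. It gives C8 three neighbours: the methyl carbon, N7 and C4. No bond between two atoms is gone; the other changes are changes of bond order. C8-N7 is drawn triple on the left and double on the right. C1-C3 rises to a double bond, and C3-C4 drops to a single bond. The two levels differ in how the energy is computed, not in the structures: the geometries are those of B3LYP-D3(BJ)/def2-SVP; all energies are electronic energies in the gas phase; by reaction energy is meant the difference between the reactant and the product, each at its lowest located minimum. This step's reaction energy reads -42.5 kcal/mol at B3LYP-D3(BJ)/def2-SVP and -52.1 kcal/mol at ωB97M-V/def2-TZVP: a shift of -9.6 kcal/mol. For this class (99 counted steps), the median shift is -8.9 kcal/mol and eight of ten fall between -9.8 kcal/mol and -7.5 kcal/mol; this step is among those counted and lies inside that span. With a further step of this class in hand, its reaction energy at B3LYP-D3(BJ)/def2-SVP less 8.9 kcal/mol stands for the one at ωB97M-V/def2-TZVP, usually to within 1.4 kcal/mol, as far as that span reaches from the median; such a margin covers the move from one level to the other and says nothing of the error left at the second. On this step: -42.5 kcal/mol less 8.9 kcal/mol gives -51.4 kcal/mol; at ωB97M-V/def2-TZVP the calculation gives -52.1 kcal/mol; the two values lie 0.7 kcal/mol apart, inside the margin.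

How often such an estimate holds was counted on some computed cases of the class; for further cases it may hold less often.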